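`C/[N+:5]([CH2-:4])=[CH:1]\C#N.CS[C:3]#[C:8]C`

Two bonds have to be made, C1-C3 and C4-C8, in the reaction `C/[N+:5]([CH2-:4])=[CH:1]\C#N.CS[C:3]#[C:8]C>>CS[C:3]1=[C:8](C)[CH2:4][N:5](C)[C@@H:1]1C#N`. As drawn, from left to right, this step is a 1,3-dipolar cycloaddition of an azomethine ylide to an alkyne.

On the left stand two molecules. One is the ylide, in which N5 bears a methyl group, a single bond to the methylene carbon C4 and a double bond to C1. N5 carries the formal positive charge and C4 the formal negative charge. C1 bears one hydrogen and the cyano group. The other molecule is the alkyne, with C3 and C8 joined by a triple bond; C3 bears a methylthio group, attached through sulfur, and C8 bears a methyl group. On the right stands one neutral molecule. C1-C3 is a new bond between the cyano-bearing carbon and the sulfur-bearing carbon, and C4-C8 is a new bond between the methylene carbon and the methyl-bearing carbon. These two new bonds close a ring of five atoms with N5 as its one nitrogen. C3-C8 is drawn there as a double bond. The link between N5 and C1 is drawn as a single bond, and C1 is a stereocentre with a defined configuration.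

The energies are electronic, in the gas phase; only the level of the energy changes: the geometries are those of B3LYP-D3(BJ)/def2-SVP; reaction energies are differences between the separate, relaxed molecules of the two sides. The reaction energy of this step is -72.9 kcal/mol at B3LYP-D3(BJ)/def2-SVP, -65.6 kcal/mol at B3LYP-D3(BJ)/def2-TZVP: the reaction energy shifts by +7.3 kcal/mol. Over 482 counted steps of this class, the same change of level shifts the reaction energy by +7.2 kcal/mol in the median, by +5.8 kcal/mol to +8.2 kcal/mol in eight of ten; among those counted, this step lies inside that span. With a further step of this class in hand, add 7.2 kcal/mol to its reaction energy at B3LYP-D3(BJ)/def2-SVP to estimate the one at B3LYP-D3(BJ)/def2-TZVP, give or take 1.4 kcal/mol, that span's farthest reach from its median; it is the shift's spread that the margin measures: how near either level comes to the true value is another matter. On this step: -72.9 kcal/mol plus 7.2 kcal/mol gives -65.7 kcal/mol; at B3LYP-D3(BJ)/def2-TZVP the calculation gives -65.6 kcal/mol; the difference, 0.1 kcal/mol, is inside the margin. For steps of this kind the more reliable ωB97M-V/def2-TZVP puts the reaction energy about 11 kcal/mol lower than B3LYP-D3(BJ)/def2-TZVP does, which would make it about -77 kcal/mol for this step.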